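In `[CH:4]#[N+:2][CH2-:5].CS[CH:7]=[CH2:3]>>CS[C@@H:7]1[CH2:5][N:2]=[CH:4][CH2:3]1`, a methylthio group sits on C7, one of the two alkene carbons, and C7 also carries one hydrogen; its neighbour C3 is a terminal methylene with two hydrogens. As drawn, from left to right, this step is a 1,3-dipolar cycloaddition of a nitrile ylide to an alkene. The ylide `[CH:4]#[N+:2][CH2-:5]` is a chain of three atoms, C4, N2 and C5. C4 carries one hydrogen and is triply bonded to N2, which bears a positive formal charge and no hydrogen. C5 is a methylene carbon with a negative formal charge, joined to N2 by a single bond as drawn on both sides of the arrow. The ylide is neutral overall. In the alkene `[CH2:3]=[CH:7]SC`, sulfur links C7 to a methyl group. Two bonds form between the molecules. C4-C3 joins the hydrogen-bearing end of the ylide to the terminal methylene of the alkene. C5-C7 joins the methylene end of the ylide to the carbon that bears sulfur. C3-C7 drops to a single bond. The product `CS[C@H:7]1[CH2:3][CH:4]=[N:2][CH2:5]1` is a neutral five-membered ring that contains one nitrogen and four carbons. In this ring, C5 stands between C7 and N2, and C3 stands between C7 and C4. N2 and C4 are now linked by a double bond, and C4 still bears its hydrogen. C3 and C5 are ring methylene carbons. C7 bears the methylthio group and one hydrogen, and it is a stereocentre, drawn in one configuration. The geometries come from B3LYP-D3(BJ)/def2-SVP; the barriers, electronic energies in the gas phase, count from the separated molecules. The barrier of this step: 7.3 kcal/mol at B3LYP-D3(BJ)/def2-SVP; 10.2 kcal/mol at ωB97M-V/def2-TZVP; the move, +2.9 kcal/mol. In its class, 104 steps computed alike, the same change comes to +2.7 kcal/mol in the median and to between +2.2 kcal/mol and +3.2 kcal/mol in eight of ten: this step lies inside that span. What to allow for on a next step of this class computed alike: 0.5 kcal/mol around the barrier at B3LYP-D3(BJ)/def2-SVP with the class's median added, as in eight of ten or more of these steps. For this step the sum is 10.0 kcal/mol and the barrier at ωB97M-V/def2-TZVP 10.2 kcal/mol: 0.2 kcal/mol apart, within the allowance; with nothing added the two barriers lie 2.9 kcal/mol apart; this step is itself among the 104 steps counted.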